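In `COC(=O)C[N+:4](=[CH2:5])[O-:3].COC[C:1]#[N:6]>>COC[C:1]1=[N:6][CH2:5][N:4](CC(=O)OC)[O:3]1`, the bonds to be made are C5-N6 and O3-C1, and no bond has to be broken outright. As drawn, from left to right, this step is a 1,3-dipolar cycloaddition of a nitrone to a nitrile. The nitrone is the partner that carries C5, N4 and O3. Its C5 is a methylene end: a carbon with two hydrogens and no further substituent, joined by a double bond to N4. N4 bears the formal positive charge, and O3, attached to N4 by a single bond, bears the formal negative charge. The third substituent on N4 is a methylene group that carries a methyl ester group, so the ester carbonyl carbon stands two bonds away from N4. The nitrile is the partner that carries C1 and N6, joined by a triple bond. N6 has no substituent, and C1 bears a methoxymethyl group, whose ether oxygen stands one methylene group away from C1. The new connections pair the atoms in one way: C5 of the nitrone bonds to N6 of the nitrile, and O3 of the nitrone bonds to C1 of the nitrile. In the product, C1, N6, C5, N4 and O3 make up a five-membered ring with one oxygen, two nitrogens and two carbons. C5-N4 drops to a single bond. N6-C1, a triple bond in the nitrile, is drawn as a double bond in the product, and it is the one multiple bond of the ring. N4 and O3 stay joined by a single bond as drawn, and the formal charges on these two atoms are gone, so the product is drawn with no separated charges. C1 keeps the methoxymethyl group, N4 keeps the methylene group with its ester, and C5 keeps its two hydrogens. The ester and the ether oxygen both stand outside the ring. A path was followed from the saddle point down to both ends. At the saddle point the reacting atoms C1, N6, C5, N4 and O3 form a ring of five atoms. A bond's progress is the share made of its change in Wiberg bond order from end to end of the path; the energies, electronic, in the gas phase, at B3LYP-D3(BJ)/def2-SVP, count from the complex of the two partners. The barrier comes to 15.9 kcal/mol, the reaction energy to -19.3 kcal/mol. At the saddle point C5-N6 measures 2.04 Å (bond order 0.40) and O3-C1 measures 1.91 Å (bond order 0.41). 39%: so far, on the mean, the two forming bonds have come at the saddle point; over 57 steps of the class, computed alike, the median is 40%, and the middle eight tenths run from 36% to 42%: this step lies inside that span. Cut in two at their median reaction energy, -16.6 kcal/mol, these steps part so: the more downhill half has its saddle points at a median of 39%, the other half at 41%: in this class the bonds have come less far at the saddle points of the more downhill steps; this step is of the more downhill half. Beside two other classes computed alike, from the most downhill on, each with its median reaction energy and the median of how far the bonds have come at its saddle points: 104 steps of the kind a 1,5-electrocyclisation of an N-vinyl nitrile imine: -39.9 kcal/mol, 26%; this step's own class, 57 steps: -16.6 kcal/mol, 40%; 60 steps of the kind a four-centre elimination of a hydrogen halide: +14.1 kcal/mol, 50%. In this step's class the bonds have come within 4 points of the class's median in eight of ten or more of the steps: so much to allow for on a next step of the class; less far the more downhill that next step is. At the more reliable ωB97M-V/def2-TZVP the median reaction energy for the 1,5-electrocyclisation of an N-vinyl nitrile imine would be about -51 kcal/mol in place of -39.9 kcal/mol.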